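The ring of atoms in which the bonds change is the place to start, and the reaction as drawn contains it: `CC(=O)[C:7]#[N+:6][O-:3].C1COC([C:4]#[N:5])O1>>CC(=O)[c:7]1[n:6][o:3][c:4](C2OCCO2)[n:5]1`.

As drawn, from left to right, this step is a 1,3-dipolar cycloaddition of a nitrile oxide to a nitrile.

Which molecules go in? On the left stands the nitrile oxide, `CC(=O)[C:7]#[N+:6][O-:3]`. Its three reacting atoms form a chain, O3, N6 and C7. O3 carries a formal negative charge, N6 carries a formal positive charge, and C7-N6 is drawn as a triple bond. On the right stands the nitrile, `[N:5]#[C:4]C1OCCO1`, in which N5 and C4 are joined by a triple bond.

What sits on the reacting atoms? C7 carries an acetyl group, a carbonyl carbon with a methyl group on it, and that carbonyl carbon is bonded directly to C7. N6 and O3 carry no other group. In the nitrile, C4 is bonded to a carbon of a dioxolane ring. That ring carbon bears one hydrogen and both ring oxygens, and the two remaining ring atoms are methylene groups. N5 is the open end of the nitrile and carries no substituent. The dioxolane ring has five members and is drawn alike on both sides of the arrow.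

Which bonds are new? There are two: C7-N5 forms, and O3-C4 forms. Each one joins an end of the nitrile oxide chain to an end of the nitrile: the carbon end of the chain goes to the nitrile nitrogen, and the oxygen end goes to the nitrile carbon. On the drawing, no bond breaks.

What does the product look like? It is `CC(=O)[c:7]1[n:6][o:3][c:4](C2OCCO2)[n:5]1`, and the two formal charges of the nitrile oxide are gone from its drawing. C7-N6 and N5-C4, both triple on the left, now stand as bonds of a new five-membered ring, and N6-O3 is part of that ring as well. The acetyl group stays on C7, and the dioxolane ring stays on C4.

Where do the atoms stand between the two ends? At the saddle point the reacting atoms form a ring of five: C7, N6, O3, C4 and N5.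

How far a bond has come means the share that it has made of its change in Wiberg bond order between the path's two ends; energies are electronic, at B3LYP-D3(BJ)/def2-SVP, in the gas phase, counted from the complex of the two partners.

This step's barrier is 16.3 kcal/mol and its reaction energy -47.2 kcal/mol.

The saddle point has C7-N5 at 2.03 Å (bond order 0.32) and O3-C4 at 2.23 Å (bond order 0.21).

22%: so far, on the mean, the two forming bonds have come at the saddle point; over 69 steps of the class, computed alike, the median is 21%, and the middle eight tenths run from 19% to 23%: this step lies at the upper edge of that span, within a point of its end.

Cut in two at their median reaction energy, -52.6 kcal/mol, these steps part so: the more downhill half has its saddle points at a median of 20%, the other half at 22%: in this class the bonds have come less far at the saddle points of the more downhill steps; this step is of the less downhill half.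

Three classes, computed alike and ordered by their median reaction energies, each with that median and, behind it, the median of how far the bonds have come at its saddle points: this step's class, 69 steps: -52.6 kcal/mol, 21%; a Claisen-type [3,3]-sigmatropic rearrangement of an allyl vinyl or allyl aryl ether, sulfide or amine, 2,211 steps: -16.3 kcal/mol, 44%; a 1,5-shift of a silyl group between the two oxygens of a silyl enol ether of a 1,3-dicarbonyl compound, 49 steps: +0.7 kcal/mol, 50%.

A next step of this step's class has 2 points to allow for around the class's median: eight of ten or more of its steps keep within that; less far the more downhill that next step is.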